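`[N-:3]=[N+:5]=[O:9].CC[C:4](C)=[CH2:7]`

On the alkene, C4 carries a methyl group and an ethyl group, while C7 is a plain methylene end. Nitrous oxide is a linear chain with N3 at one terminus, N5 in the middle and O9 at the other terminus. The step as drawn: `[N-:3]=[N+:5]=[O:9].CC[C:4](C)=[CH2:7]>>CC[C@:4]1(C)[O:9][N:5]=[N:3][CH2:7]1`.

As drawn, from left to right, this step is a 1,3-dipolar cycloaddition of nitrous oxide to an alkene.

What changes in the drawing? Two bonds form, O9-C4 and N3-C7, and the product closes a ring of five atoms through C4, O9, N5, N3 and C7. C4-C7 drops to a single bond. O9-N5 drops to a single bond.

What should the climb cost? The forecaster reasoned that the linear dipole had to bend. It reasoned that the frontier orbitals of the dipole lay far from those of a simple alkene. The two alkyl groups on C4 should lower that cost somewhat. A favourable polar match should lower it as well.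

How far down should the step lead? The forecaster reasoned that trading two pi bonds for two sigma bonds and closing a ring would release much energy. It expected the weak nitrogen-oxygen single bond and the lost stability of the linear dipole to pay back part of that. It assumed that electronic energy would exaggerate the release. The forecaster expected a downhill step on balance.

How high is the saddle point, then? One convention covers the energies here: what follows is electronic energy at ωB97M-V/def2-TZVP on geometries from B3LYP-D3(BJ)/def2-SVP in the gas phase, with each barrier counted from the separated molecules, wherever nothing else is named. The climb comes out as a 27.8 kcal/mol barrier at ωB97M-V/def2-TZVP//B3LYP-D3(BJ)/def2-SVP in the gas phase, in electronic energy, above the separated molecules. The blind forecast of 28.0 kcal/mol for the barrier in electronic energy above the separated molecules at ωB97M-V/def2-TZVP//B3LYP-D3(BJ)/def2-SVP in the gas phase was 0.2 kcal/mol too high, which counts as a hit.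

Does the count have another starting point? The two partners also form a complex at the reactant end of the path, and the same saddle point carries a 30.2 kcal/mol barrier at ωB97M-V/def2-TZVP//B3LYP-D3(BJ)/def2-SVP in the gas phase, in electronic energy, above the complex of the two partners.

How far apart do the two zeros lie? Counted from the complex of the two partners the barrier in electronic energy at B3LYP-D3(BJ)/def2-SVP in the gas phase is 3.6 kcal/mol higher than counted from the separated molecules. Keep basis-set superposition in mind: with a double-zeta basis, partners that sit close use each other's basis functions, so the complex and the saddle point both come out a few kcal/mol too low relative to the separated molecules.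

What happens when the structures stay and the method changes? Level after level on the same structures (the saddle point and the minima on both sides, from B3LYP-D3(BJ)/def2-SVP), the barrier in electronic energy above the separated molecules in the gas phase reads 22.1 kcal/mol at B3LYP-D3(BJ)/def2-SVP, 30.7 kcal/mol at M06-2X/def2-TZVP, 26.8 kcal/mol at ωB97X-D/6-311+G(d,p) and 27.8 kcal/mol at ωB97M-V/def2-TZVP. With B3LYP-D3(BJ)/def2-SVP as the reference, M06-2X/def2-TZVP//B3LYP-D3(BJ)/def2-SVP gives a barrier, counted from the separated molecules, that is 8.6 kcal/mol higher, in electronic energy in the gas phase. With B3LYP-D3(BJ)/def2-SVP as the reference, ωB97X-D/6-311+G(d,p)//B3LYP-D3(BJ)/def2-SVP gives a barrier, counted from the separated molecules, that is 4.7 kcal/mol higher, in electronic energy in the gas phase.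

Where does the step lead? The two sides differ by a -13.9 kcal/mol reaction energy at ωB97M-V/def2-TZVP//B3LYP-D3(BJ)/def2-SVP in the gas phase, in electronic energy, between the separate, relaxed molecules of the two sides. The blind forecast of -35.0 kcal/mol for the reaction energy in electronic energy between the separate, relaxed molecules of the two sides at ωB97M-V/def2-TZVP//B3LYP-D3(BJ)/def2-SVP in the gas phase was 21.1 kcal/mol too low. The path itself shows a -11.4 kcal/mol reaction energy at ωB97M-V/def2-TZVP//B3LYP-D3(BJ)/def2-SVP in the gas phase, in electronic energy, between the minima at the two ends of the path. The same two minima also give a -5.7 kcal/mol reaction energy at B3LYP-D3(BJ)/def2-SVP in the gas phase, in electronic energy, between the minima at the two ends of the path.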